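`[CH:6]#[N+:2][CH2-:9].O=C1OC[CH:8]=[CH:3]1>>O=C1OC[C@H:8]2[CH:6]=[N:2][CH2:9][C@@H:3]12`

`C[C:6]#[N+:2][CH2-:9].O=C1OC[CH:8]=[CH:3]1>>C[C:6]1=[N:2][CH2:9][C@@H:3]2C(=O)OC[C@H:8]12`

Taken from left to right as drawn, each of the two reactions is a 1,3-dipolar cycloaddition of a nitrile ylide to an alkene.

Both reactions have the same ring partner on the left-hand side, `O=C1[CH:3]=[CH:8]CO1`: a five-membered ring with an ester group built in and a double bond between C3 and C8, where C3 is joined to the carbonyl carbon and C8 to the ring's methylene carbon. Beside it stands a three-atom chain, C6, N2 and C9, with a triple bond from C6 to N2, a formal plus charge on N2 and a formal minus charge on C9. In the hydrogen member that chain is `[CH:6]#[N+:2][CH2-:9]`; in the methyl member it is `[CH2-:9][N+:2]#[C:6]C`. The right-hand side is one molecule, `O=C1OC[C@H:8]2[CH:6]=[N:2][CH2:9][C@@H:3]12` for the hydrogen member and `C[C:6]1=[N:2][CH2:9][C@@H:3]2C(=O)OC[C@H:8]12` for the methyl member, with two five-membered rings sharing C3 and C8. The new ring runs C6, N2, C9, C3, C8. Two bonds form, C6-C8 and C9-C3, and C8-C3 drops to a single bond. The triple bond at C6 is a double bond on the right-hand side, and the two formal charges are gone. The one changed group sits on C6, an atom whose bonds change, on both sides: a hydrogen in the hydrogen member, a methyl group in the methyl member.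

Reactants and products keep their gas-phase structures, and the solvent model is applied to these in a single-point calculation; for both members the reaction energy is taken between the separate, relaxed molecules of the two sides, right-hand side less left-hand side; lower means further towards the negative; at 1.0 kcal/mol or less apart, two reaction energies are too close to call; what is compared throughout is the electronic reaction energy at B3LYP-D3(BJ)/def2-SVP.

The reaction energies in the gas phase are -68.3 kcal/mol (the hydrogen member) and -70.0 kcal/mol (the methyl member), so that the methyl member lies 1.7 kcal/mol lower.

Taken in a conductor-like polarizable continuum model of toluene, the reaction energy is -67.8 kcal/mol in the hydrogen member's case and -69.8 kcal/mol in the methyl member's; the methyl member's reaction energy is the lower of the two, by 2.0 kcal/mol.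

On paper, the methyl member's reaction forwards and the hydrogen member's backwards add up to an exchange, whose energy is the methyl member's reaction energy less the hydrogen member's.

Between the gas phase and the conductor-like model of toluene the shifts in reaction energy are +0.5 kcal/mol for the hydrogen member, +0.2 kcal/mol for the methyl member; the difference between the two changes by 0.3 kcal/mol, from -1.7 kcal/mol to -2.0 kcal/mol.

From 315 reactions of this class 328 pairs were formed and counted: one reaction energy shifts by 0.3 kcal/mol and a pair's difference by 0.2 kcal/mol (median sizes); in eight pairs out of ten the difference changes by 0.3 kcal/mol at most; for the 225 pairs that can be ranked in the gas phase, the ranking in the conductor-like model of toluene is the same in 220, reversed in none and too close to call in 5; this pair was itself counted for the class.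

For a pair of the class that was not counted, carry the difference in the gas phase over unchanged; eight times out of ten the difference in the conductor-like model of toluene lies within 0.3 kcal/mol of that; the ranking is kept in 220 of 225 ranked pairs; single reaction energies are shifted more, but less than twice as much: 0.3 kcal/mol against 0.2 kcal/mol in the median; the 0.3 kcal/mol reflects how the differences scatter, not how accurate the continuum model is.

The rule, applied to this pair, misses by 0.3 kcal/mol, within the 0.3 kcal/mol allowed; the ranking is the same both times: the methyl member lies lower in the gas phase and in the conductor-like model of toluene.

How often such an estimate holds was counted on some computed cases of the class; for further cases it may hold less often.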